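How high is the barrier between these two molecules? I write the step down: `c1ccc(c(c1)[N+]([O-])=O)/[CH:9]=[CH:8]/C(=O)N1CCN(CC1)Cc1ccncc1.[CH:6]1C[CH:7]=[CH:3][CH:2]=1>>C([C@@H:8]1[C@H:7]2C[C@@H:6]([C@H:9]1c1ccccc1[N+](=O)[O-])[CH:2]=[CH:3]2)(=O)N1CCN(Cc2ccncc2)CC1`. This is a Diels-Alder reaction.

I read the bonds off the drawing. Two bonds form: C9-C6 and C8-C7. C8-C9, C6-C2 and C3-C7 each drop to a single bond. C2-C3 becomes a double bond.

Now the neighbours. C8 carries the carbonyl group of an amide. C9 carries a benzene ring with a nitro group beside the point of attachment. A methylene carbon links C6 and C7. The alkene carbons bear different groups. I note that. So I have an open question. Does one new bond come out the shorter at the saddle point, and which? OrbMol v2 (a neural network potential) provided both geometries and energies. The potential was fitted to ωB97M-V with def2-TZVPD. A small network taught on similar steps at the potential's target DFT level corrected geometries and energies alike.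

Now the saddle point. C9-C6 at the transition state, 2.14 Å, is shorter than C8-C7, 2.27 Å. For scale, I take a C9-C6 distance of 1.57 Å at the path's product end and a C8-C7 distance of 1.57 Å at the path's end.

Next, the bonding itself. I fix my yardstick: GFN2-xTB gave the Wiberg bond orders and the charges. How far has each bond changed at the transition state? The two new bonds show C9-C6 with a bond order of 0.34 in the transition state and C8-C7 with a bond order of 0.30. On the substrate, I find C8-C9 with a bond order of 1.43. In the cyclopentadiene, I find C6-C2 with a bond order of 1.45, C2-C3 with a bond order of 1.40 and C3-C7 with a bond order of 1.47.

One more question. Which partner gives electrons? The cyclopentadiene has given up electron density at the saddle point, and the substrate has taken up electron density at the transition state.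

Now I can turn to my opening question. Now the energies: values are gas-phase electronic energy, measured from the separate molecules. How high, then? The computation gives a barrier that comes to 12.8 kcal/mol. And the energy of the whole step? For the whole step I read a -27.6 kcal/mol reaction energy, between the separate, relaxed molecules of both sides. The barrier comes from one starting conformer. The carbonyl group on the alkene lies under the diene (endo), and the other approach is not told here.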